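How high is the barrier when this ketene meets this aldehyde, and how far does that number differ from one calculation setting to another?

Start with what the drawings show. In `C[CH:1]=[C:5]=O`, C1 carries a methyl group and a hydrogen atom. C5 carries only two neighbours, C1 and one oxygen atom, with a double bond to each, and it is the middle carbon of the ketene unit. In `COC(C[CH:7]=[O:4])OC`, C7 is the aldehyde carbon: it bears a hydrogen atom, a methylene group and a double bond to O4. A single methylene group separates C7 from the acetal carbon, which bears two methoxy groups and a hydrogen atom.

Now look at the other side of the arrow, `COC(C[C@@H:7]1[C@@H:1](C)[C:5](=O)[O:4]1)OC`. Its ring has four atoms, and reading round it gives C7, C1, C5, O4 and back to C7. So C1-C7 forms, linking the methyl-bearing carbon of the ketene unit to the aldehyde carbon, and C5-O4 forms, linking the middle ketene carbon to the aldehyde oxygen. Two bonds form in the same step, and nothing breaks outright. C1-C5 drops to a single bond, and C7-O4 drops to a single bond. C5 keeps its other oxygen atom as a carbonyl group, so the ring is a lactone, and O4 is now the ring oxygen. The methyl group stays on C1, and the chain with the acetal stays on C7. Both of these ring carbons are stereocentres as drawn. No hydrogen atom changes its carbon, and the product holds every atom of both partners.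

Each number in a solvent rests on single points at the gas-phase geometries, in electronic energy at B3LYP-D3(BJ)/def2-SVP, and is set against the gas phase; the barrier is counted from the complex of the two partners; up to 0.5 kcal/mol counts as about the same. The calculation gives this step a barrier of 22.6 kcal/mol in the gas phase. For acetonitrile, the conductor-like model lowers the barrier by 0.7 kcal/mol; SMD lowers it by 0.7 kcal/mol. For toluene, the conductor-like model lowers the barrier by 0.4 kcal/mol; SMD lowers it by 0.2 kcal/mol: both count as about the same as in the gas phase. Between the two solvents in the conductor-like model the barrier differs by 0.3 kcal/mol, which counts as about the same. The charges are IAO charges. The labelled atoms are C1 and C5 of the ketene unit and C7 and O4 of the aldehyde group; at them C1-C7 and C5-O4 form, C1-C5 drops to a single bond and C7-O4 drops to a single bond. At the transition state the labelled atoms bear 0.17 e less charge, signs aside, than at the reactant end of the path. Of every 100 steps computed alike whose labelled atoms bear over 0.10 e less charge, signs aside, at the transition state, acetonitrile in the conductor-like model lowers the barrier in 31, leaves it about the same in 36 and raises it in 33: this step is one of the 31 with the lower barrier; in SMD acetonitrile lowers this step's barrier.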